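On the left of `C/[N:7]=[CH:1]/[CH:9]=[C:6](/Oc1ccccc1)[CH3:3]>>C[NH:7]/[CH:1]=[CH:9]\[C:6](Oc1ccccc1)=[CH2:3]`, a methyl group sits on N7 and a phenoxy group on C6. C6 also carries C3, a methyl carbon with three hydrogens, H3 among them, and C1 and C9 each bear one hydrogen. The two ends of the shift, C3 and N7, are joined through C6, C9 and C1, a chain of five heavy atoms with double bonds at C1-N7 and C6-C9.

The step drawn here, read from left to right, is a [1,5] sigmatropic shift of hydrogen from a methyl group, cis to the imine carbon and facing the lone pair of nitrogen, to the nitrogen of a 1-azadiene, giving a dienamine.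

Which bonds change between the named atoms? H3-C3 breaks and H3-N7 forms. C3-C6 rises to a double bond, C9-C1 rises to a double bond, C6-C9 drops to a single bond and C1-N7 drops to a single bond.

What does each end bear in the product, `[CH2:3]=[C:6](/[CH:9]=[CH:1]\[NH:7]C)Oc1ccccc1`? N7 now has three singly bonded neighbours: the former H3, C1 and its methyl carbon. C3 is now a methylene end with two hydrogens. The new double bonds C3-C6 and C9-C1 are linked through C6-C9.

The geometries come from B3LYP-D3(BJ)/def2-SVP; the barriers, electronic energies in the gas phase, count from the reactant at its lowest located minimum. +3.2 kcal/mol: by so much this step's barrier moves from B3LYP-D3(BJ)/def2-SVP, 25.0 kcal/mol, to ωB97M-V/def2-TZVP, 28.2 kcal/mol. The class's own record, 193 steps computed alike: a median move of +4.1 kcal/mol, eight of ten from +3.4 kcal/mol to +4.7 kcal/mol: this step lies under the lower end of that span. With the median of the class added, the barrier at B3LYP-D3(BJ)/def2-SVP met the one at ωB97M-V/def2-TZVP within 0.7 kcal/mol in eight of ten or more of the counted steps; the same sum and allowance serve for a next step computed alike. With no median added, this step's two barriers, 25.0 kcal/mol and 28.2 kcal/mol, are 3.2 kcal/mol apart; the sum comes to 29.1 kcal/mol with the median, 0.9 kcal/mol away: outside the allowance. This step belongs to the 193 steps counted.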